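I start with the drawing. The diene is `Br[C:9]([CH:6]=[CH2:8])=[CH2:7]`: bromine sits on C9, and its two ends are C7 and C8. The carbonyl partner is `c1ccc(CC[CH:1]=[O:2])cc1` in the benzyl member and `O=[N+]([O-])c1cccc(C[CH:1]=[O:2])c1` in the 3-nitrophenyl member. In both, C1 carries one hydrogen and one methylene. I write the whole step once: `Br[C:9]([CH:6]=[CH2:8])=[CH2:7].c1ccc(CC[CH:1]=[O:2])cc1>>Br[C:9]1=[CH:6][CH2:8][C@@H:1](CCc2ccccc2)[O:2][CH2:7]1`. Two bonds form, C8-C1 and C7-O2. A ring of six atoms closes, and O2 sits in it. C1-O2, C6-C8 and C7-C9 drop to single bonds, and C6-C9 gains double-bond character.

What is changed? One group. It stands on the methylene bonded to C1: a benzyl group in one member, a 3-nitrophenyl group in the other. The changed group touches no reacting atom. The nitro group lies out on its ring.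

The forecaster reasoned that an aldehyde carbonyl should be a poor partner for a diene unless something lowers its empty orbital. It reasoned that a more electrophilic C1 should speed the reaction. The forecaster expected the pull of the nitro-bearing ring to reach the carbonyl through the single methylene. It expected the plain phenyl ring of the benzyl member to have no activating effect at all. The forecaster expected the pull to weaken across that methylene. It expected the 3-nitrophenyl member to have the lower barrier, and it guessed a figure for the gap.

Energies are given in electronic energy at ωB97M-V/def2-TZVP//B3LYP-D3(BJ)/def2-SVP in the gas phase and a barrier is counted from the separated molecules, unless something else is named. Now the two barriers. The blind forecast that the 3-nitrophenyl member would have the lower barrier holds: the barrier in electronic energy above the separated molecules at ωB97M-V/def2-TZVP//B3LYP-D3(BJ)/def2-SVP in the gas phase for the benzyl member, 28.2 kcal/mol, is higher than that for the 3-nitrophenyl member, 23.6 kcal/mol. Set side by side, the barrier in electronic energy above the separated molecules at ωB97M-V/def2-TZVP//B3LYP-D3(BJ)/def2-SVP in the gas phase of the 3-nitrophenyl member lies 4.6 kcal/mol below that of the benzyl member. The blind forecast of 1.5 kcal/mol for the gap by which the 3-nitrophenyl member would lie below the other, both barriers taken in electronic energy above the separated molecules at ωB97M-V/def2-TZVP//B3LYP-D3(BJ)/def2-SVP in the gas phase, came out 3.1 kcal/mol too small.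

Now the saddle points. C1 carries the chain that was changed. I take C8-C1 now. C8-C1 at the transition state of the 3-nitrophenyl member, 2.04 Å, is shorter than that bond at the transition state of the benzyl member, 2.08 Å. Then the oxygen end. C7-O2 at the transition state of the benzyl member, 1.97 Å, is shorter than that bond at the transition state of the 3-nitrophenyl member, 2.03 Å.

Bond orders are Wiberg bond orders in the IAO basis, at B3LYP-D3(BJ)/def2-SVP. With that settled, I ask how far each new bond has come. The two members are about the same in the share of its change in bond order that C8-C1 has made and the share of its change in bond order that C7-O2 has made, all at the transition state. On the place along the path, the transition state is central in both members.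

Where does the step end? The reaction energy in electronic energy between the separate, relaxed molecules of the two sides at ωB97M-V/def2-TZVP//B3LYP-D3(BJ)/def2-SVP in the gas phase for the benzyl member, -29.7 kcal/mol, and that for the 3-nitrophenyl member, -30.2 kcal/mol, are about the same.

One more pair of barriers remains. The barrier in electronic energy above the separated molecules at B3LYP-D3(BJ)/def2-SVP in the gas phase for the 3-nitrophenyl member, 16.6 kcal/mol, is lower than that for the benzyl member, 22.2 kcal/mol.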